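I start with what the forecaster had on the page. It had the drawn structures, the list of bonds that change, the level and the medium. It had no energy, no length, no bond order. I put myself in the same place and read the structures.

The reactant is `C/C=[C:8](C)/[N:2]=[C:9](/C)[NH:7]C`. C9 sits between two nitrogens. N2 is doubly bonded to C9 and carries the alkenyl carbon C8. N7 is singly bonded to C9 and carries a methyl group and a hydrogen. The products are `C/C=[C:8](\C)[NH:7]C` and `C[C:9]#[N:2]`. I follow the atoms one at a time. C8-N2 breaks. N7-C9 breaks. N7-C8 forms. The alkenyl group moves from one nitrogen to the other, and what is left of the middle leaves as the nitrile. C8, N2, C9 and N7 are the reacting atoms, and at the transition state they form a ring of four atoms. The hydrogen on N7 stays on N7.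

Now the forecaster's line of thought. The forecaster reasoned that a carbon shifting across four centres should be costly in itself. It thought that the lone pairs on both nitrogens would assist the exchange of bonds, and that a stable nitrile fragment would ease the cost further. From that it guessed a barrier of the kind it expected for fragmentations of amidines. The forecaster assumed that the separated nitrile and enamine should lie above the conjugated amidine. It concluded that the transition state would therefore be late, with both breaking bonds expected to be stretched out.

I turn to the geometry. I take C8-N2, the bond that holds the alkenyl group in the reactant. The optimised path has C8-N2 measuring 1.40 Å at the reactant end of the path and C8-N2 measuring 1.86 Å at the transition state. On that length, the forecast of 2.05 Å for C8-N2 was 0.19 Å too long.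

Next, N7-C9, the bond that has to go for the nitrile to leave. Here I find N7-C9 measuring 1.37 Å at the reactant end of the path and N7-C9 measuring 1.50 Å at the transition state. The forecast of 1.95 Å for N7-C9 was 0.45 Å too long.

The new bond completes the ring. The calculation has N7-C8 measuring 1.70 Å and N7-C8 measuring 1.41 Å at the product end of the path.

Lengths are one measure. I want to know how far each bond has come. A convention is needed for that: the bond orders are of Wiberg's kind, in the IAO basis and the charges are IAO charges, at B3LYP-D3(BJ)/def2-SVP. Bond by bond, N7-C8 stands at 60% of its change in bond order at the transition state, and C8-N2 stands at 52% of its change in bond order. For the third bond, N7-C9 stands at 28% of its change in bond order. Between the two bonds at N7, N7-C8 is further along than N7-C9 at the transition state. The remaining bond of the ring is C9-N2 with a bond order of 2.01 at the transition state. Over the set, on average the three forming and breaking bonds stand at 47% of their change in bond order. Where on the path does that place the saddle point? The blind forecast that the transition state would be late does not hold: the transition state is central.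

What moves at the top? The saddle point has a single imaginary frequency of 561i cm-1. In that motion C8-N2 makes up 55% of the stretching of the three forming and breaking bonds in the imaginary mode, and N7-C9 makes up 6% of the stretching of the three forming and breaking bonds in the imaginary mode. As for the course, the path runs in one stage.

Energy comes now. I fix the convention before I read anything: the level is M06-2X/def2-TZVP//B3LYP-D3(BJ)/def2-SVP in the gas phase and the energies are given in electronic energy, unless something else is named; a barrier is counted from the minimum at the reactant end of the path. The two ends of the path are separated by a reaction energy of 8.3 kcal/mol in electronic energy between the minima at the two ends of the path at M06-2X/def2-TZVP//B3LYP-D3(BJ)/def2-SVP in the gas phase. The climb to the four-atom ring comes out as an 80.4 kcal/mol barrier in electronic energy above the minimum at the reactant end of the path at M06-2X/def2-TZVP//B3LYP-D3(BJ)/def2-SVP in the gas phase. For this height, the blind forecast of 48.0 kcal/mol for the barrier in electronic energy above the minimum at the reactant end of the path at M06-2X/def2-TZVP//B3LYP-D3(BJ)/def2-SVP in the gas phase was 32.4 kcal/mol too low.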